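`COC(=O)[C:5]1=[CH:6]C[CH:3]=[CH:8]1.C[CH:7]=[O:9]`

Look at one group: the methyl group on C7 of `C[CH:7]=[O:9]` is replaced by a trifluoromethyl group on C7 of `O=CC(F)(F)F`. The partner in both reactions is the diene `COC(=O)[C:5]1=[CH:6]C[CH:3]=[CH:8]1`, with the ester group on C5. Here is the methyl reaction as drawn, with its labels: `COC(=O)[C:5]1=[CH:6]C[CH:3]=[CH:8]1.C[CH:7]=[O:9]>>COC(=O)[C:5]1=[CH:8][C@@H:3]2C[C@H:6]1[O:9][C@H:7]2C`.

What happens in it? C3 and C6 are the two ends of the diene. C3 bonds to the carbonyl carbon C7, C6 bonds to the carbonyl oxygen O9, and two bonds form in one step. And where does the changed group sit? Directly on C7, an atom that gains a bond. You can now put the open questions. How high is the barrier in each member? How far has each new bond come at the transition state? How evenly do the two bonds change? Where does the step end?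

Take the barrier to begin with, and note the convention for the energies: unless something else is named, an energy here is an electronic energy at ωB97M-V/def2-TZVP on geometries from B3LYP-D3(BJ)/def2-SVP in the gas phase, and a barrier is counted from the separated molecules. In the calculation, from the methyl member to the trifluoromethyl member the barrier in electronic energy above the separated molecules at ωB97M-V/def2-TZVP//B3LYP-D3(BJ)/def2-SVP in the gas phase goes down by 9.3 kcal/mol, from 21.9 kcal/mol to 12.6 kcal/mol.

Now look at each transition state in turn. In the methyl member the reacting atoms form a ring of six atoms, in an exo shape, and the trifluoromethyl member has a ring of six atoms and an exo shape too. To follow the bonds you need one more convention: the bond orders are of Wiberg's kind, in the IAO basis, at B3LYP-D3(BJ)/def2-SVP.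

Start at the carbon that carries the change, with C3-C7. How far has that bond come, and how far have the two new bonds come on average? The two members are about the same in the mean share of their change in bond order that the two forming bonds have made and the share of its change in bond order that C3-C7 has made, all at the transition state.

Now move to the oxygen on that same carbon. How far has C6-O9 come? The share of its change in bond order that C6-O9 has made at the transition state of the trifluoromethyl member, 35%, is smaller than that at the transition state of the methyl member, 42%.

How evenly do the two forming bonds change? The synchronicity at the transition state of the methyl member, 0.91, is larger than that at the transition state of the trifluoromethyl member, 0.81. And where on the path does the saddle point stand? The transition state is central in both members.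

Now go to the end of the step. In the drawn products C7-O9 drops to a single bond, C3-C8 and C5-C6 each drop to a single bond, and C8-C5 rises to a double bond. What energy goes with that change? On the calculation's figures, the reaction energy in electronic energy between the separate, relaxed molecules of the two sides at ωB97M-V/def2-TZVP//B3LYP-D3(BJ)/def2-SVP in the gas phase for the trifluoromethyl member, -20.6 kcal/mol, is lower than that for the methyl member, -11.2 kcal/mol.

Finally, set the barriers from the method that produced the geometries beside the ones you started with: the barrier in electronic energy above the separated molecules at B3LYP-D3(BJ)/def2-SVP in the gas phase for the methyl member, 18.5 kcal/mol, is higher than that for the trifluoromethyl member, 8.2 kcal/mol.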